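Which groups sit on or next to the reacting atoms in `C[C:2](=O)[N:1](C)C[C:7](C)=[O:8]>>C[C:2](=O)[O:8][C:7]1(C)C[N:1]1C`? N1 is the nitrogen of a tertiary amide. It bears three groups: a methyl group, the acetyl group whose carbonyl carbon is C2, and a methylene group. That methylene group links N1 to C7, the carbonyl carbon of a ketone. C7 also bears a methyl group, and O8 is the ketone oxygen, doubly bonded to C7. C2 carries a methyl group and a carbonyl oxygen of its own. The reactant is one open chain holding two carbonyl groups. Steps of two public data sets, computed anew, with the same pattern of forming, breaking and order-changing bonds between the same elements make up its class.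

Which bonds change between these atoms? N1-C7 forms, joining the amide nitrogen to the ketone carbon. C2-O8 forms, joining the acetyl carbon to the ketone oxygen. N1-C2 breaks, and the acetyl group leaves the nitrogen. C7-O8 drops to a single bond.

What do the reacting atoms make at the saddle point? N1, C2, O8 and C7 form a ring of four atoms there, and its four sides are the four bonds just named.

What is new in the product? The structure `C[C:2](=O)[O:8][C:7]1(C)C[N:1]1C` holds a three-membered ring of two carbons and one nitrogen, an aziridine. N1 now bears its methyl group and two ring carbons. C7 is a ring carbon that now bears a methyl group and O8. The acetyl group stands on O8 as an ester.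

Barriers from the minimum at the reactant end of the path, in electronic energy, in the gas phase, on geometries optimised at B3LYP-D3(BJ)/def2-SVP.

Between M06-2X/def2-TZVP and ωB97M-V/def2-TZVP this step's barrier moves by +0.2 kcal/mol: from 58.9 kcal/mol to 59.1 kcal/mol.

Of its class 96 steps are computed alike: for them that move has a median of -0.6 kcal/mol, and eight of ten lie between -2.4 kcal/mol and +0.5 kcal/mol: this step lies inside that span.

The barrier at M06-2X/def2-TZVP with the class's median added came within 1.8 kcal/mol of the barrier at ωB97M-V/def2-TZVP in eight of ten or more of these steps: allow for as much on a next step of the class.

On this step itself 58.9 kcal/mol with the median added gives 58.3 kcal/mol, 0.8 kcal/mol from the 59.1 kcal/mol at ωB97M-V/def2-TZVP: within that allowance; taken as it is, the barrier at M06-2X/def2-TZVP misses that at ωB97M-V/def2-TZVP by 0.2 kcal/mol; this step is itself among the 96 steps counted.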